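`C/[CH:5]=[CH:7]/[CH2:3][B-:4](F)(F)[N+:9](CC#N)=[CH2:6]>>C[C@H:5]([CH2:6][N:9](CC#N)[B:4](F)F)[CH:7]=[CH2:3]`

`CC(C)[N+:9](=[CH2:6])[B-:4](F)(F)[CH2:3]/[CH:7]=[CH:5]/C>>CC(C)[N:9]([CH2:6][C@H:5](C)[CH:7]=[CH2:3])[B:4](F)F`

As drawn, from left to right, either reaction is a transfer of the allyl group from boron to the imine carbon within the adduct of an allylborane with an imine, over a ring of six, giving an aminoborane.

The two structures differ at one place, the group on N9: a cyanomethyl group in the cyanomethyl member, an isopropyl group in the isopropyl member. Everything else in the two reactants is alike. N9 bears a formal positive charge and is double-bonded to the methylene carbon C6. Its neighbour B4 bears a formal negative charge, two fluorine atoms and an alkenyl chain attached through the methylene carbon C3; in this chain C7 and C5 share the trans double bond, and C5 carries a methyl group. In both members C5-C6 forms and C3-B4 breaks, in a ring of six atoms running through C3, B4, N9, C6, C5 and C7. C5-C7 drops to a single bond, C7-C3 rises to a double bond, and N9-C6 drops to a single bond. The varied group sits directly on N9, a ring atom, and N9 is the neighbour of C6 and of B4, where the new bond and the broken bond end. Each product is an aminoborane: the neutral N9 carries the varied group, the boron atom B4 with its two fluorines, and C6, which is joined to C5. C5 bears a methyl group and a vinyl end made up of C7 and C3.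

The geometries come from B3LYP-D3(BJ)/def2-SVP for both levels; electronic energy and the gas phase apply to every barrier here; both members' barriers are counted from the reactant at its lowest located minimum; a gap is called only where it is larger than 1.0 kcal/mol.

For the cyanomethyl member the barrier at M06-2X/def2-TZVP is 5.7 kcal/mol, for the isopropyl member it is 10.0 kcal/mol; the gap is 4.3 kcal/mol, and the lower barrier is the cyanomethyl member's.

The barriers at ωB97M-V/def2-TZVP are 6.2 kcal/mol for the cyanomethyl member and 10.6 kcal/mol for the isopropyl member; the gap is 4.4 kcal/mol, and the lower barrier is the cyanomethyl member's.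

The barriers move by +0.5 kcal/mol for the cyanomethyl member and by +0.6 kcal/mol for the isopropyl member between M06-2X/def2-TZVP and ωB97M-V/def2-TZVP; taken as the isopropyl member's barrier less the cyanomethyl member's, the gap is +4.3 kcal/mol at M06-2X/def2-TZVP and +4.4 kcal/mol at ωB97M-V/def2-TZVP, a move of 0.1 kcal/mol.

For the 101 pairs counted in this class, which 97 reactions make up, a barrier's move has a median size of 0.9 kcal/mol, a gap's move one of 0.2 kcal/mol, and eight of ten gaps move by no more than 0.4 kcal/mol; 78 of the pairs have a gap that is called at M06-2X/def2-TZVP: at ωB97M-V/def2-TZVP the order is kept in 76 of these, turned round in none and too close to call in 2; the count takes in this pair too.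

With a further pair of the class in view, the gap at ωB97M-V/def2-TZVP is estimated as the gap at M06-2X/def2-TZVP, plus or minus 0.4 kcal/mol in eight cases of ten; a barrier by itself moves by 0.9 kcal/mol in the median, at least twice as far as a gap (0.2 kcal/mol); the 0.4 kcal/mol comes from the spread of the gaps' moves and says nothing of the error of either level.

For this pair the gap's move is 0.1 kcal/mol: within the 0.4 kcal/mol that covers eight cases of ten; the cyanomethyl member has the lower barrier at M06-2X/def2-TZVP and at ωB97M-V/def2-TZVP alike: the order holds.

How often such an estimate holds was counted on some computed cases of the class; for further cases it may hold less often.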